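Six reacting atoms make up the ring at the saddle point of `C[C:9](O)=[O:1].C=[C:4](C)[CH2:6][OH:5]>>[O:5]=[CH2:6].C=[C:4](C)[C:9](C)(O)[OH:1]`: C4, C9, O1, H5, O5 and C6. I read the drawing as I would any proposed step on a route, by walking round that ring and marking what each pair of neighbours has to do. On the left stand two molecules, `C[C:9](=[O:1])O` and `C=[C:4](C)[CH2:6][OH:5]`. H5 sits on O5 in the alcohol, and it ends up on O1, the carbonyl oxygen of the acid. O5-H5 breaks and H5-O1 forms. C6-C4 breaks as well, and C6 leaves with O5 as `[CH2:6]=[O:5]`, with C6-O5 rising to a double bond. At the other end of the ring, C4-C9 forms and C9-O1 drops to a single bond. That leaves `C=[C:4](C)[C:9](C)(O)[OH:1]`, with two hydroxyl groups on C9.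

The saddle point and the minima on both sides were optimised at B3LYP-D3(BJ)/def2-SVP. How high is this saddle point? What energy separates the two sides of the equation? How far does each number differ from one level to another?

Energies are given in electronic energy at B3LYP-D3(BJ)/def2-SVP in the gas phase, unless something else is named, and a barrier is counted from the separated molecules. At the level of the optimisation, the step has a barrier in electronic energy above the separated molecules at B3LYP-D3(BJ)/def2-SVP in the gas phase that comes to 59.8 kcal/mol. The calculation also finds a reaction energy in electronic energy between the separate, relaxed molecules of the two sides at B3LYP-D3(BJ)/def2-SVP in the gas phase that comes to 22.6 kcal/mol.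

The optimised structures now stay as they are. The first of the other levels is M06-2X/def2-TZVP. The step has a barrier in electronic energy above the separated molecules at M06-2X/def2-TZVP//B3LYP-D3(BJ)/def2-SVP in the gas phase that comes to 68.6 kcal/mol. For the two sides, the result is a reaction energy in electronic energy between the separate, relaxed molecules of the two sides at M06-2X/def2-TZVP//B3LYP-D3(BJ)/def2-SVP in the gas phase that comes to 22.1 kcal/mol. As a direct shift, going from B3LYP-D3(BJ)/def2-SVP to M06-2X/def2-TZVP//B3LYP-D3(BJ)/def2-SVP, in electronic energy in the gas phase, raises the barrier, counted from the separated molecules, by 8.8 kcal/mol.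

The remaining level is ωB97M-V/def2-TZVP. Here the step has a barrier in electronic energy above the separated molecules at ωB97M-V/def2-TZVP//B3LYP-D3(BJ)/def2-SVP in the gas phase that comes to 70.7 kcal/mol. For the two sides, the result is a reaction energy in electronic energy between the separate, relaxed molecules of the two sides at ωB97M-V/def2-TZVP//B3LYP-D3(BJ)/def2-SVP in the gas phase that comes to 22.0 kcal/mol. As a direct shift, going from B3LYP-D3(BJ)/def2-SVP to ωB97M-V/def2-TZVP//B3LYP-D3(BJ)/def2-SVP, in electronic energy in the gas phase, raises the barrier, counted from the separated molecules, by 10.9 kcal/mol.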